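What the forecaster could see was the drawn reaction, `N#C[C@@H]1[O:5][C@@H:2]1[CH3:4]>>N#C[C@@H]1[O+:5]=[C-:2]1.[CH4:4]`, the list of bonds that change, and the level and medium of the intended calculation. What it could not see was any number: no energy, no length, no bond order. The starting material `[CH3:4][C@H:2]1[O:5][C@H]1C#N` is a three-membered ring of two carbons and O5. One ring carbon carries the cyano group. The other ring carbon, C2, carries the hydrogen H2 and the methyl carbon C4. In the drawn products C2 has given up both substituents, which leave joined as methane, `[CH4:4]`, while the ring stays closed as `N#C[C@H]1[C-:2]=[O+:5]1`, drawn with a positive formal charge on O5 and a negative one on C2. Three atoms, C2, C4 and H2, make up the reacting ring of the transition state.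

From these structures the forecaster reasoned that C2 would be left with only two bonds. It reasoned that donation from the lone pair on the neighbouring oxygen would be the only support for such a centre. The forecaster judged the ring fragment to be very high in energy, and it expected the transition state to lie near the product side of the coordinate for that reason. On the barrier, the forecaster argued that the cyano group would give little help from the other ring carbon. The forecaster held that methyl would be a poor leaving fragment, since a carbon-carbon sigma bond should have to be cleaved while the hydrogen crosses over in a tight three-centre arrangement. It thought that nothing in the ring would ease the departure, and it expected a very high barrier. For the geometry the forecaster pictured a carbon-carbon bond that should be stretched a long way. The forecaster pictured the new bond from carbon to hydrogen as mostly made but still somewhat long, with the hydrogen expected to bridge the two carbons.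

The calculation can now be set beside this, geometry before energy. The saddle point located for the step has a single imaginary frequency of 1201i cm-1, and the path has a single stage. As to what moves in that mode, C4-H2 makes up 89% of the stretching of the three forming and breaking bonds in the imaginary mode. At the reactant end the calculation gives C4-C2 measuring 1.50 Å at the reactant end of the path and C2-H2 measuring 1.10 Å. At the saddle point it gives lengths of 1.53 Å for C4-H2 and 1.14 Å for C2-H2 and 2.17 Å for C4-C2 at the transition state. For the two contacts of the migrating hydrogen, C2-H2 at the transition state, 1.14 Å, is shorter than C4-H2, 1.53 Å.

Lengths alone leave open how much bonding remains, and for that a convention is needed: the charges are IAO charges and the bond orders are of Wiberg's kind, in the IAO basis, at B3LYP-D3(BJ)/def2-SVP. The calculation then gives C4-H2 with a bond order of 0.19 at the transition state, and the bond order of C2-H2 at the transition state, 0.73, and that of C4-C2, 0.70, are about the same. The ring bond to oxygen appears as C2-O5 with a bond order of 1.09 at the transition state. Expressed as progress, on average the three forming and breaking bonds stand at 24% of their change in bond order. The charges at the saddle point include a charge of 0.24 e on H2 and a charge of -0.47 e on C4.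

The energies come next, and here energies are given in electronic energy at M06-2X/def2-TZVP//B3LYP-D3(BJ)/def2-SVP in the gas phase, unless something else is named, and a barrier is counted from the minimum at the reactant end of the path. The calculation gives a 97.7 kcal/mol barrier in electronic energy above the minimum at the reactant end of the path at M06-2X/def2-TZVP//B3LYP-D3(BJ)/def2-SVP in the gas phase. For the step from end to end it gives a reaction energy of 61.8 kcal/mol in electronic energy between the minima at the two ends of the path at M06-2X/def2-TZVP//B3LYP-D3(BJ)/def2-SVP in the gas phase. The dependence on the functional can also be stated, as far as three levels show it: the same saddle point gives a barrier in electronic energy above the minimum at the reactant end of the path in the gas phase of 92.9 kcal/mol at B3LYP-D3(BJ)/def2-SVP, 97.1 kcal/mol at ωB97M-V/def2-TZVP and 97.7 kcal/mol at M06-2X/def2-TZVP.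

The guesses can then be taken one at a time. On the height of the climb, the blind forecast of 92.0 kcal/mol for the barrier in electronic energy above the minimum at the reactant end of the path at M06-2X/def2-TZVP//B3LYP-D3(BJ)/def2-SVP in the gas phase came out 5.7 kcal/mol too low. On the position of the saddle point along the coordinate, the blind forecast that the transition state would be late does not hold: this is an early transition state. On the bond to the migrating hydrogen, the blind forecast of 1.35 Å for C4-H2 at the transition state came out 0.18 Å too short. On the departing methyl carbon, the forecast of 2.20 Å for C4-C2 came out 0.03 Å too long, which counts as a hit.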